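Take the drawing and read off what sits on its labelled atoms: `CC[C:2](C)=[C:9]=O.O=[C:4]=[CH:6]C(F)(F)F>>CC[C@:2]1(C)[C:9](=O)[C@@H:6](C(F)(F)F)[C:4]1=O`. The step drawn here, read from left to right, is a [2+2] cycloaddition of two ketenes to a cyclobutane-1,3-dione.

What do you have on the left? Two molecules, each built on the same short chain: an outer carbon, double-bonded to a second carbon, which in turn carries a double-bonded oxygen. In `CC[C:2](C)=[C:9]=O` the outer carbon is C2 and the carbon holding the oxygen is C9. What does C2 bear? An ethyl group and a methyl group, and no hydrogen. C9 bears its oxygen and nothing else. In `O=[C:4]=[CH:6]C(F)(F)F` the outer carbon is C6 and the carbon holding the oxygen is C4. C6 bears one hydrogen and a trifluoromethyl group, so all three fluorines sit on the carbon next to C6. C4 bears its oxygen and nothing else.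

Which bonds change? Follow the labels, because the pairing is crossed. C2-C4 forms, joining the outer carbon of one molecule to the oxygen-bearing carbon of the other. C9-C6 forms, and it makes the opposite pairing. C2-C9 drops to a single bond, and C6-C4 drops to a single bond. Does any bond break? None does: every atom of both molecules ends up in the one product, and the hydrogen on C6 stays on C6. Both carbon-oxygen double bonds remain as drawn.

And what is new in `CC[C@:2]1(C)[C:9](=O)[C@@H:6](C(F)(F)F)[C:4]1=O`? A four-membered ring of carbons, running C2, C9, C6, C4 and back to C2. C2 now bears its ethyl and methyl groups as a ring carbon, C6 bears its hydrogen and trifluoromethyl group, and C9 and C4 are ring carbonyl carbons at opposite corners. The drawing gives C2 and C6 a defined configuration.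

B3LYP-D3(BJ)/def2-SVP for energies, geometries and harmonic frequencies alike, ideal gases at 298.15 K and 1 atm each; in this class two molecules meet at the saddle point, and barriers count from the separated molecules. Added here are the changes in zero-point energy and thermal enthalpy and the entropy term, which is minus the temperature times the change in entropy. This reaction's barrier: 8.7 kcal/mol in electronic energy, 23.2 kcal/mol in free energy; the correction is +14.5 kcal/mol. Two molecules become one unit at the saddle point, so free motion turns into vibration: the entropy term alone comes to +13.7 kcal/mol. Over 99 counted reactions of the class: a median of +13.8 kcal/mol, +12.9 kcal/mol to +14.7 kcal/mol for four in five; here it lies inside that range. What to try on a further reaction of the class: add 13.8 kcal/mol, allow a margin of 0.9 kcal/mol; at least four cases in five stayed inside that. Here: 8.7 kcal/mol plus 13.8 kcal/mol makes 22.5 kcal/mol, against 23.2 kcal/mol computed: 0.7 kcal/mol apart, inside the margin.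

How often such an estimate holds was counted on some computed cases of the class; for further cases it may hold less often.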